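`CCC(=O)[C:1]1=[C:9](c2ccccc2)[O:3][C:6](=[O:10])[C:4]1=[O:8]`

A phenyl group sits on C9, a propanoyl group sits on C1, and carbonyl oxygens sit on the ring atoms C4 and C6 in the reaction `CCC(=O)[C:1]1=[C:9](c2ccccc2)[O:3][C:6](=[O:10])[C:4]1=[O:8]>>CCC(=O)[C:1]([C:9](c1ccccc1)=[O:3])=[C:4]=[O:8].[C-:6]#[O+:10]`. As drawn, from left to right, this step is a loss of carbon monoxide from a furan-2,3-dione to an alpha-oxoketene. The reactant `CCC(=O)[C:1]1=[C:9](c2ccccc2)[O:3][C:6](=[O:10])[C:4]1=[O:8]` is a five-membered ring of one oxygen and four carbons, read round as C1, C9, O3, C6 and C4. C1 and C9 are joined by the one carbon-carbon double bond of the ring. C9 bears the phenyl group and the ring oxygen O3, and C1 bears the propanoyl group outside the ring. O3 links C9 to C6, which carries O10 as a carbonyl group. C6 is bonded to C4, which carries O8 as a ketone carbonyl, and C4 closes the ring onto C1. The ethyl chain and the carbonyl group of the propanoyl substituent lie beyond the reacting atoms and keep their bonds. Two ring bonds break, both at C6: O3-C6 breaks and C6-C4 breaks. C6 leaves with O10 as carbon monoxide `[C-:6]#[O+:10]`, drawn with a triple bond, a formal negative charge on C6 and a formal positive charge on O10. The other ring atoms open into the chain of `CCC(=O)[C:1](=[C:4]=[O:8])[C:9](=[O:3])c1ccccc1`. O3-C9 rises to a double bond, and C9 is now a ketone carbon bearing the phenyl group. C1-C9 drops to a single bond. C4-C1 rises to a double bond, and C4 now bears O8 and C1 as the two ends of the ketene unit, while C1 bears the propanoyl and benzoyl groups. Geometries from B3LYP-D3(BJ)/def2-SVP; on them electronic energies in the gas phase, barriers from the reactant at its lowest located minimum. 35.4 kcal/mol at B3LYP/def2-SVP, 33.6 kcal/mol at B3LYP-D3(BJ)/def2-SVP: this step's barrier moves by -1.8 kcal/mol between the two. Eight of ten of the 219 steps of its class computed alike show a move between -1.0 kcal/mol and -0.2 kcal/mol, with a median of -0.5 kcal/mol: this step lies under the lower end of that span. Between B3LYP/def2-SVP and B3LYP-D3(BJ)/def2-SVP the class's median move is small, -0.5 kcal/mol: on a next step of this class computed alike it is the allowance that counts: 0.5 kcal/mol around the barrier at B3LYP/def2-SVP with the median added, as in eight of ten or more of these steps. For this step the sum is 34.9 kcal/mol and the barrier at B3LYP-D3(BJ)/def2-SVP 33.6 kcal/mol: 1.3 kcal/mol apart, outside the allowance.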